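`CCC[CH2:3][OH:6].COC[CH:4]=[O:5]>>CCC[CH:3]=[O:6].COC[CH2:4][OH:5]`

`c1coc([CH2:3][OH:6])n1.COC[CH:4]=[O:5]>>c1coc([CH:3]=[O:6])n1.COC[CH2:4][OH:5]`

One class holds both reactions shown: taken from left to right as drawn, either one is an uncatalysed transfer of two hydrogens from an alcohol to a carbonyl group.

The single change between the two structures is the group on C3: a propyl group in the propyl member, an oxazol-2-yl ring in the oxazol-2-yl member. On the left-hand side of each reaction stand two molecules: an alcohol, in which C3 bears O6-H6 and H3, and methoxyacetaldehyde, with its carbonyl group between C4 and O5. On the right-hand side stand the aldehyde of that alcohol, with its carbonyl group between C3 and O6, and methoxyethanol, in which C4 bears the former H3 and O5 bears the former H6. The right-hand side has two bonds that the left-hand side lacks, H3-C4 and H6-O5. Two bonds are gone, H3-C3 and O6-H6. C3-O6 rises to a double bond and C4-O5 drops to a single bond. All of this is the same in both members. The changed group stands directly on C3 on both sides: on the alcohol carbon on the left, on the aldehyde carbon on the right. The oxazol-2-yl ring is attached through the carbon between its oxygen and its nitrogen; that ring carbon is next to C3, and the remaining ring atoms lie beyond it. The propyl chain is attached in the same position through its end carbon. On neither side is the group part of the molecule that holds C4.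

The four numbers rest on the structures optimised in the gas phase; reaction energies are ranked with their signs, the more negative being the lower, and not ranked at 1.0 kcal/mol or less apart; for both members the reaction energy is taken between the separate, relaxed molecules of the two sides, right-hand side less left-hand side; only the medium changes; the reaction energies stay electronic and at B3LYP-D3(BJ)/def2-SVP.

For the reaction energy in the gas phase the calculation returns -5.4 kcal/mol for the propyl member and -3.0 kcal/mol for the oxazol-2-yl member, so that the propyl member lies 2.4 kcal/mol lower.

In a conductor-like polarizable continuum model of acetonitrile the propyl member shows a reaction energy of -4.1 kcal/mol, the oxazol-2-yl member one of -2.7 kcal/mol; the propyl member's reaction energy is the lower of the two, by 1.4 kcal/mol.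

On paper, the oxazol-2-yl member's reaction forwards and the propyl member's backwards add up to an exchange, whose energy is the oxazol-2-yl member's reaction energy less the propyl member's.

As the medium changes, the propyl member's reaction energy shifts by +1.3 kcal/mol, the oxazol-2-yl member's by +0.3 kcal/mol; the difference reads +2.4 kcal/mol in the gas phase and +1.4 kcal/mol in the conductor-like model of acetonitrile and so changes by 1.0 kcal/mol.

The count for this class covers 242 pairs built from 215 reactions: a pair's difference changes by a median of 0.5 kcal/mol, against 0.8 kcal/mol for a reaction energy alone, both as sizes; in eight pairs out of ten the change is 1.1 kcal/mol or less; a lower member can be named in the gas phase in 153 pairs: in the conductor-like model of acetonitrile the same member is lower in 143, the other in none, and the call is too close in 10; that count includes this pair.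

On a further pair from this class, take the difference as it stands in the gas phase and use that value in the conductor-like model of acetonitrile: eight pairs out of ten stay within 1.1 kcal/mol; in 143 of the 153 ranked pairs the lower member stays the same; single reaction energies are shifted more, but less than twice as much: 0.8 kcal/mol against 0.5 kcal/mol in the median; the counts compare one setting with the other and give no verdict on the continuum model.

This pair's own difference changes by 1.0 kcal/mol between the two settings, within the rule's 1.1 kcal/mol; the propyl member stays the lower member, in the gas phase and in the conductor-like model of acetonitrile.

How often such an estimate holds was counted on some computed cases of the class; for further cases it may hold less often.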